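Student: Here is the step, `[H]/N=[C:1](N)\[C:8](=N/[H])[NH2:5]>>N=[C:8]=[NH:5].[H]/N=[CH:1]/N`: how far does its barrier move between two kinds of calculation, and does it go with its class?

Tutor: C1-H5 has to be made, N5-H5 and C8-C1 have to be broken, and C8-N5 rises to a double bond. A class means here the same pattern of bonds that form, break or change their order, between the same elements; its members are steps of two public data sets, computed anew. Let us read the structures slowly. The reactant, `[H]/N=[C:1](N)\[C:8]([NH2:5])=N/[H]`, is an open chain of two amidine carbons, C1 and C8, joined by a single bond. Each of these carbons carries an imine nitrogen with one hydrogen and an amino nitrogen with two hydrogens. On C8 the amino nitrogen is N5, and H5 is one of its two hydrogens. C1 bears no hydrogen in the reactant: its three neighbours are its imine nitrogen, its amino nitrogen and C8. The three neighbours of C8 are its imine nitrogen, N5 and C1. The drawing shows no formal charge on any atom, on either side of the reaction. H5 is the one hydrogen that changes its partner: it leaves N5 and lands on C1, in the same step in which the chain comes apart. At the saddle point the reacting atoms C1, C8, N5 and H5 form a ring of four atoms. One molecule gives two. In the carbodiimide `N=[C:8]=[NH:5]`, C8 now has two double bonds to nitrogen, and N5 bears one hydrogen. In the formamidine `[H]/N=[CH:1]/N`, C1 now bears the former H5 beside its imine nitrogen and its amino group. Geometries from B3LYP-D3(BJ)/def2-SVP; on them electronic energies in the gas phase, barriers from the minimum at the reactant end of the path. At M06-2X/def2-TZVP this step's barrier is 93.9 kcal/mol, at ωB97M-V/def2-TZVP 94.5 kcal/mol: a move by +0.6 kcal/mol. For that change the class's median is -0.5 kcal/mol over 175 steps computed alike; eight of ten lie between -2.0 kcal/mol and +0.7 kcal/mol; this step lies inside that span. The class's median move, -0.5 kcal/mol, is small: what counts on a next step of this class computed alike is the allowance: the barrier at M06-2X/def2-TZVP with the median added came within 1.5 kcal/mol of the barrier at ωB97M-V/def2-TZVP in eight of ten or more of these steps. For this step too the sum came within the allowance: 93.4 kcal/mol, 1.1 kcal/mol from its barrier at ωB97M-V/def2-TZVP; without the median added the miss is 0.6 kcal/mol; this step is one of the 175 steps counted.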